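Note to self on the methane loss from `CC(C)C(N)=O`. What the forecaster could see: the drawn reactant, the drawn products `C[C+]=C(N)[O-]` and `C`, the list of bonds that change, and the question asked. What it could not see: any length, any bond order, any energy from the calculation.

The structures first, with labels: `C[CH:2](C(N)=O)[CH3:1]>>C[C+:2]=C(N)[O-].[CH4:1]`. C2 carries H2, the methyl carbon C1, a second methyl group and the amide carbon. C1-H2 forms. C2-H2 breaks, and C1-C2 breaks. So C2 gives up two of its four partners, and both of them land in the same small molecule. The reacting atoms C1, C2 and H2 make a ring of three atoms at the transition state. The product is drawn with a positive formal charge on C2, a double bond from C2 to the amide carbon and a negative formal charge on the oxygen.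

Now the forecast. The forecaster reasoned that two bonds at C2 are given up with only one new bond to hydrogen in return. It reasoned that the amide group and its nitrogen would ease the electron shortage at C2 somewhat. It expected the step to cost a great deal of energy all the same, so the barrier should be very high. For the look of the transition state the forecaster thought about the back reaction, the insertion of the two-coordinate carbon into a bond of methane. It expected that insertion to need hardly any reshaping of the methane, so the saddle point of the elimination should resemble the product side. The forecaster concluded that the transition state would be late. On the lengths, it expected C1-H2 to be fairly short there but still clearly longer than a finished bond. It expected C2-H2 to be stretched only slightly.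

The saddle point and the energies at B97-D3/def2-mSVP are those of the data set of Grambow, Pattanaik and Green: electronic energies with zero-point energy in the gas phase, each side as the set optimised it, the molecules of a side together as one complex. The set checked that the motion of the imaginary mode fits the bonds that change and reports no path followed down from the saddle point. Bond orders (Wiberg, IAO basis) and IAO charges are ours, at B3LYP-D3(BJ)/def2-SVP on the set's geometries, as is any energy named at that level.

Geometry before energy. For reference, the optimised reactant has a C2-H2 distance of 1.10 Å in the reactant and a C1-C2 distance of 1.54 Å. The new bond to hydrogen comes out with a C1-H2 distance of 1.23 Å at the transition state, to be set beside a C1-H2 distance of 1.10 Å in the products' complex. On that length: the blind forecast of 1.50 Å for C1-H2 at the transition state is 0.27 Å longer than the calculated value. The old bond to hydrogen shows a C2-H2 distance of 1.38 Å. The forecast of 1.22 Å for C2-H2 is 0.16 Å shorter than the calculated value. Side by side, C2-H2 at the transition state, 1.38 Å, is longer than C1-H2, 1.23 Å. The third edge of the ring has a C1-C2 distance of 2.38 Å at the transition state.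

Bond orders next, since lengths of different bond types are awkward to set against each other. For the forming bond I note a C1-H2 bond order of 0.58. For the two breaking bonds, the bond order of C2-H2 at the transition state, 0.37, and that of C1-C2, 0.34, are about the same. As shares of each bond's change: C1-H2 stands at 60% of its change in bond order at the transition state, C2-H2 stands at 62% of its change in bond order, and C1-C2 stands at 67% of its change in bond order. Averaged, the three forming and breaking bonds have made 63% of their change in bond order on average. The mode at the saddle point has a single imaginary frequency of 516i cm-1.

Charges, quickly, each atom at both places. C2 has a charge of -0.12 e on C2 in the reactant and a charge of -0.14 e on C2 at the transition state. H2 has a charge of 0.11 e on H2 in the reactant and a charge of 0.17 e on H2 at the transition state. C1 has a charge of -0.38 e on C1 in the reactant and a charge of -0.48 e on C1 at the transition state.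

Where the saddle point stands between the two sides: the blind forecast that the transition state would be late holds: the transition state is late.

Energies to finish. The step has a reaction energy that comes to 75.7 kcal/mol. The way back has a reverse barrier above the products' complex that comes to 4.8 kcal/mol. In the forward direction the calculation finds a barrier of 80.5 kcal/mol above the reactant. For the height of the climb, the blind forecast of 85.0 kcal/mol for the barrier lies 4.5 kcal/mol over the calculated value.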